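`Clc1ccc([N:6]=[N+:5]=[N-:3])cc1.COC[CH:8]=[CH2:9]`

Five atoms carry all the bond changes here: the three azide nitrogens N6, N5 and N3 and the two alkene carbons C8 and C9. At the transition state of either path these reacting atoms form a ring of five atoms. The azide is `Clc1ccc([N:6]=[N+:5]=[N-:3])cc1`, with the chlorophenyl group on N6 and nothing but N5 attached to the terminal N3. The alkene is `COC[CH:8]=[CH2:9]`, where C8 bears the methoxymethyl group and C9 is a plain methylene end.

The two molecules can meet in two orientations. In the path named substituted carbon at terminal nitrogen, N3-C8 forms and N6-C9 forms, which gives `COC[C@H:8]1[CH2:9][N:6](c2ccc(Cl)cc2)[N:5]=[N:3]1`. In the path named substituted carbon at substituted nitrogen, N6-C8 forms and N3-C9 forms, which gives `COC[C@H]1CN=NN1c1ccc(Cl)cc1`. Each product is a five-membered ring with a nitrogen-nitrogen double bond; what differs is whether the aryl-bearing nitrogen ends up next to the side chain or across from it. Three questions are open. How far have the new bonds come at each saddle point? How high is each barrier? Where does the charge sit in each case?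

A word on terms: by bond order is meant the Wiberg bond order in the IAO basis, by charge the IAO charge, at B3LYP-D3(BJ)/def2-SVP.

Take the path with the substituted carbon at the terminal nitrogen to begin with. In its optimised saddle point N6-C9 has covered 32% of the way to its product bond order at the transition state of the substituted carbon at terminal nitrogen path, and N3-C8 has covered 35% of the way to its product bond order. The ring atoms there carry a charge of -0.17 e on N6 and a charge of -0.15 e on N3. On the carbon side the calculation finds a charge of -0.23 e on C9 and a charge of -0.16 e on C8.

Now the other orientation, substituted carbon at substituted nitrogen. Here N6-C8 has covered 31% of the way to its product bond order at the transition state of the substituted carbon at substituted nitrogen path, and N3-C9 has covered 40% of the way to its product bond order. The nitrogens show a charge of -0.20 e on N6 and a charge of -0.13 e on N3. The carbons have a charge of -0.10 e on C8 and a charge of -0.28 e on C9. As to where the saddle points lie along the way, the transition state is early in both paths.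

Next come the energies, and their convention has to be fixed: barriers are counted from the separated molecules; unless something else is named they are given in electronic energy, in the gas phase, at ωB97M-V/def2-TZVP//B3LYP-D3(BJ)/def2-SVP. What does each orientation give back once the ring is closed? For the two products, the reaction energy in electronic energy between the separate, relaxed molecules of the two sides at ωB97M-V/def2-TZVP//B3LYP-D3(BJ)/def2-SVP in the gas phase on the substituted carbon at terminal nitrogen path, -32.6 kcal/mol, and that on the substituted carbon at substituted nitrogen path, -32.2 kcal/mol, are about the same.

How high are the two barriers from the common zero? Computed for both orientations, from the substituted carbon at terminal nitrogen path to the substituted carbon at substituted nitrogen path the barrier in electronic energy above the separated molecules at ωB97M-V/def2-TZVP//B3LYP-D3(BJ)/def2-SVP in the gas phase goes down by 3.3 kcal/mol, from 19.9 kcal/mol to 16.6 kcal/mol. On that basis the substituted carbon at substituted nitrogen path is favoured over the substituted carbon at terminal nitrogen path, of the paths computed.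

What sets the two saddle points apart at the aryl-bearing nitrogen, the atom that changes its carbon partner between the orientations? Side by side, the charge on N6 at the transition state of the substituted carbon at substituted nitrogen path, -0.20 e, is more negative than that at the transition state of the substituted carbon at terminal nitrogen path, -0.17 e.

One more check is the picture at the level used for the geometries themselves. There the barrier in electronic energy above the separated molecules at B3LYP-D3(BJ)/def2-SVP in the gas phase on the substituted carbon at terminal nitrogen path, 13.9 kcal/mol, is higher than that on the substituted carbon at substituted nitrogen path, 10.2 kcal/mol.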